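In `CC(=O)O/[CH:5]=[CH:6]/[CH2:4][CH2:9]/[CH:3]=[CH:2]/C` the acetoxy group sits on C5, one end of the C6-C5 double bond, and a methyl group sits on C2, one end of the C2-C3 double bond. Between the two alkenes lie the methylene carbons C4 and C9, joined by a single bond, so the chain from C5 to C2 runs over six carbons. The product `CC(=O)O[C@H:5]([C@@H:2](C)[CH:3]=[CH2:9])[CH:6]=[CH2:4]` tells which bonds must change. C2-C5 forms, and C9-C4 breaks. C2-C3 drops to a single bond, and C6-C5 drops to a single bond. C3-C9 rises to a double bond, and C4-C6 rises to a double bond. Both substituted carbons, C5 and C2, become stereocentres, and the two new alkenes are terminal vinyl groups. At the saddle point the reacting atoms form a ring of six atoms with the chair shape. The saddle point and the minima on both sides were optimised at B3LYP-D3(BJ)/def2-SVP, and every other level named below is a single point on those geometries.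

How high is the barrier of this step, what is the energy change from one side to the other, and how far do the numbers differ from one level to another? As a convention, energies are given in electronic energy at B3LYP-D3(BJ)/def2-SVP in the gas phase, unless something else is named, and a barrier is counted from the reactant at its lowest located minimum. For the geometry's own level the result is a 34.4 kcal/mol barrier in electronic energy above the reactant at its lowest located minimum at B3LYP-D3(BJ)/def2-SVP in the gas phase. The energy change of the step comes out as a 2.9 kcal/mol reaction energy in electronic energy between the separate, relaxed molecules of the two sides at B3LYP-D3(BJ)/def2-SVP in the gas phase.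

What does the dispersion term contribute? The calculation finds a 37.8 kcal/mol barrier in electronic energy above the reactant at its lowest located minimum at B3LYP/def2-SVP//B3LYP-D3(BJ)/def2-SVP in the gas phase. Here, at B3LYP-D3(BJ)/def2-SVP, in electronic energy, the D3(BJ) dispersion term lowers the barrier, counted from the reactant at its lowest located minimum, by 3.4 kcal/mol. The companion number is a 4.5 kcal/mol reaction energy in electronic energy between the separate, relaxed molecules of the two sides at B3LYP/def2-SVP//B3LYP-D3(BJ)/def2-SVP in the gas phase.

Next, with the dispersion term kept, comes the other basis set, which yields a 33.9 kcal/mol barrier in electronic energy above the reactant at its lowest located minimum at B3LYP-D3(BJ)/6-31G(d)//B3LYP-D3(BJ)/def2-SVP in the gas phase. As for the shift, going from B3LYP-D3(BJ)/def2-SVP to B3LYP-D3(BJ)/6-31G(d)//B3LYP-D3(BJ)/def2-SVP, in electronic energy in the gas phase, moves the barrier, counted from the reactant at its lowest located minimum, by 0.5 kcal/mol, which counts as about the same. Beside it stands a 3.1 kcal/mol reaction energy in electronic energy between the separate, relaxed molecules of the two sides at B3LYP-D3(BJ)/6-31G(d)//B3LYP-D3(BJ)/def2-SVP in the gas phase.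

What do the two remaining levels give? One of them has a 37.4 kcal/mol barrier in electronic energy above the reactant at its lowest located minimum at M06-2X/6-31G(d)//B3LYP-D3(BJ)/def2-SVP in the gas phase. Against the geometry's own level, going from B3LYP-D3(BJ)/def2-SVP to M06-2X/6-31G(d)//B3LYP-D3(BJ)/def2-SVP, in electronic energy in the gas phase, raises the barrier, counted from the reactant at its lowest located minimum, by 3.0 kcal/mol. Its value for the step as a whole is a 1.8 kcal/mol reaction energy in electronic energy between the separate, relaxed molecules of the two sides at M06-2X/6-31G(d)//B3LYP-D3(BJ)/def2-SVP in the gas phase. The final single point returns a 36.4 kcal/mol barrier in electronic energy above the reactant at its lowest located minimum at M06-2X/6-311+G(d,p)//B3LYP-D3(BJ)/def2-SVP in the gas phase. In this case, going from B3LYP-D3(BJ)/def2-SVP to M06-2X/6-311+G(d,p)//B3LYP-D3(BJ)/def2-SVP, in electronic energy in the gas phase, raises the barrier, counted from the reactant at its lowest located minimum, by 2.0 kcal/mol. With it comes a 0.3 kcal/mol reaction energy in electronic energy between the separate, relaxed molecules of the two sides at M06-2X/6-311+G(d,p)//B3LYP-D3(BJ)/def2-SVP in the gas phase.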